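How does the step `CCC[B:3](CCC)[CH2:6][C:8]#[N:2]>>CCC[B:3](CCC)[N:2]=[C:8]=[CH2:6]` run from its reactant end to its product end, and how high is its barrier?

As drawn, B3 carries two propyl groups and the methylene carbon C6. C6 is bonded to C8, the carbon of the cyano group, and N2 is the nitrogen at the far end of that group. B3-N2 forms and B3-C6 breaks. C6 and C8 stay bonded, and so do C8 and N2. In the structures as drawn, C8-N2 drops to a double bond and C6-C8 rises to a double bond. The product has the chain C6, C8, N2 joined by two double bonds, with boron on N2.

The step drawn here, read from left to right, is a 1,3 shift of boron from carbon to nitrogen in alpha-boryl nitriles.

The forecaster reasoned that the empty p orbital on boron would drive the shift toward the lone pair on N2. The forecaster thought that the linear nitrile would have to bend appreciably for boron to reach N2. It reasoned that the two propyl groups would lower the Lewis acidity of boron a little. The forecaster concluded that these costs would fix the height of the barrier, and it guessed a figure for that height. The forecaster argued that the empty orbital would engage the nitrile pi system before B3-C6 had lengthened much. B3-N2 should therefore change before B3-C6. The transition state should be central, with partial bonds on both sides. The forecaster expected a single stage and no intermediate on the path.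

For what comes next, energies are given in electronic energy at B3LYP-D3(BJ)/def2-SVP in the gas phase and a barrier is counted from the minimum at the reactant end of the path, unless something else is named. In the same way, bond orders are Wiberg bond orders in the IAO basis and charges are IAO charges.

Where does the transition state lie? The transition state is reached at 47% of the stretch of the path in which the bonds change. The atoms to look at there are B3, N2 and C6: once 47% of the stretch of the path in which the bonds change lies behind, the electronic energy at B3LYP-D3(BJ)/def2-SVP in the gas phase has come to 25.7 kcal/mol above the minimum at the reactant end of the path; B3-N2 measures 1.69 Å (bond order 0.62), B3-C6 measures 2.12 Å (0.41). On its position, the blind forecast that the transition state would be central holds: at the transition state the two forming and breaking bonds stand, on average, at 56% of their change in bond order; under 40% counts as early and over 60% as late, so it is central; the per cent of the stretch measures something else, the place on the way. The sequence of the two bonds is a separate matter: the blind forecast that B3-N2 would change before B3-C6 along the path stays open: the calculation does not settle it.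

How high is the barrier? The calculation gives a barrier that comes to 25.7 kcal/mol in electronic energy above the minimum at the reactant end of the path at ωB97M-V/def2-TZVP//B3LYP-D3(BJ)/def2-SVP in the gas phase. On the path itself the climb comes out as a barrier that comes to 25.7 kcal/mol in electronic energy above the minimum at the reactant end of the path at B3LYP-D3(BJ)/def2-SVP in the gas phase. The blind forecast of 24.0 kcal/mol for the barrier in electronic energy above the minimum at the reactant end of the path at B3LYP-D3(BJ)/def2-SVP in the gas phase turned out 1.7 kcal/mol too low, which counts as a hit.

Next come B3-N2 and B3-C6 again: once 75% of the stretch of the path in which the bonds change lies behind, the electronic energy at B3LYP-D3(BJ)/def2-SVP in the gas phase has come to 18.1 kcal/mol above the minimum at the reactant end of the path; B3-N2 measures 1.52 Å (bond order 0.88), B3-C6 measures 2.74 Å (0.11). The path goes on beyond the point at 75% of that stretch: the energy there is still 25.6 kcal/mol above the minimum at the product end of the path. The step comes with a reaction energy of -7.5 kcal/mol in electronic energy between the minima at the two ends of the path at B3LYP-D3(BJ)/def2-SVP in the gas phase.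

What shape has the path as a whole? The blind forecast that the path would run in one stage holds: the path has a single stage. B3LYP-D3(BJ)/def2-SVP puts this step's reaction energy too low: on the same geometries ωB97M-V/def2-TZVP gives -0.3 kcal/mol.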